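Notes to self on the vinyl shift from nitrogen to oxygen. What the forecaster could see: the two drawn structures, the list of bonds that change, and the question asked. What it could not see: any energy, any length, any bond order from the calculation.

The drawn structures are these. The reactant is `[H]/N=C(\C)[N@H+:3]([O-:9])[CH:1]=C`. N3 has a formal positive charge and carries a hydrogen, the vinyl carbon C1, the oxide O9 with its formal negative charge, and the amidine carbon. The product is `[H]/N=C(\C)[NH:3][O:9][CH:1]=C`, drawn with no formal charges. The N3-C1 bond breaks. The C1-O9 bond forms. N3 and O9 stay bonded throughout, so the three reacting atoms make a three-membered ring at the transition state.

Now the forecast, retold. The forecaster pictured C1 bridged between N3 and O9 in a single migration. It reasoned that the short nitrogen-oxygen bond would force both partial bonds to be long. The forecaster argued that such a small cyclic arrangement should be costly to reach. It thought the loss of charge separation would release energy, and it thought the unsaturated migrating group should keep the barrier from going higher still. On the look of the transition state, the forecaster reasoned that the bridge would make the two partial bonds alike, so it guessed a central transition state. The breaking bond was expected to be slightly shorter than the forming one.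

Then the calculation, geometry before energy. As a check on the saddle point, the calculation gives a single imaginary frequency of 709i cm-1, and the path runs in one stage. For reference, the ends of the path have N3-C1 measuring 1.48 Å at the reactant end of the path and C1-O9 measuring 1.37 Å at the product end of the path.

The forming bond at the saddle point: the calculation gives C1-O9 measuring 1.67 Å at the transition state. On this length: the forecast of 1.98 Å for C1-O9 is 0.31 Å longer than the calculated value.

The breaking bond: the calculation gives N3-C1 measuring 1.58 Å. On this length: the forecast of 1.88 Å for N3-C1 is 0.30 Å longer than the calculated value.

Next question: how far has each bond come? A convention for my later self: by bond order is meant the Wiberg bond order in the IAO basis, by charge the IAO charge, at B3LYP-D3(BJ)/def2-SVP. The calculation gives a bond order of 0.51 for C1-O9 at the transition state and a bond order of 0.68 for N3-C1. Expressed as progress, C1-O9 has covered 45% of the way to its product bond order, while N3-C1 has covered 28% of the way to its product bond order. For the pair, on average the two forming and breaking bonds stand at 36% of their change in bond order. On the position of the saddle point: the blind forecast that the transition state would be central does not hold: the transition state is early.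

The charges along the way are worth keeping too. For the oxide, the calculation gives O9 with a charge of -0.69 e at the reactant end of the path and O9 with a charge of -0.45 e at the transition state. For the nitrogen it gives N3 with a charge of 0.14 e at the reactant end of the path and N3 with a charge of 0.01 e at the transition state.

Finally the energies. Convention: unless something else is named, an energy here is an electronic energy at ωB97M-V/def2-TZVP on geometries from B3LYP-D3(BJ)/def2-SVP in the gas phase, and a barrier is counted from the minimum at the reactant end of the path. Across the whole step the calculation gives a reaction energy of -23.7 kcal/mol in electronic energy between the minima at the two ends of the path at ωB97M-V/def2-TZVP//B3LYP-D3(BJ)/def2-SVP in the gas phase. For the climb, the geometry level itself gives a barrier of 30.8 kcal/mol in electronic energy above the minimum at the reactant end of the path at B3LYP-D3(BJ)/def2-SVP in the gas phase. The reference value from the calculation is a barrier of 33.6 kcal/mol in electronic energy above the minimum at the reactant end of the path at ωB97M-V/def2-TZVP//B3LYP-D3(BJ)/def2-SVP in the gas phase. On the barrier: the blind forecast of 33.0 kcal/mol for the barrier in electronic energy above the minimum at the reactant end of the path at ωB97M-V/def2-TZVP//B3LYP-D3(BJ)/def2-SVP in the gas phase lies 0.6 kcal/mol under the calculated value and counts as a hit.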